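On seeing the two structures, the forecaster thought of an azide adding across a plain alkene to close a five-membered ring of three nitrogens and two carbons. Let us put the drawing on the board before we follow that thought. The whole reaction is `C[Si](C)(C)[N:1]=[N+:5]=[N-:6].C[CH:2]=[CH2:9]>>C[Si](C)(C)[N:1]1[N:5]=[N:6][CH2:9][C@H:2]1C`. For the names we will use, partner A is `C[Si](C)(C)[N:1]=[N+:5]=[N-:6]`, which bears N1, N5 and N6, and partner B is `[CH2:9]=[CH:2]C`, which bears C2 and C9. The trimethylsilyl group sits on N1, and N6 is the terminal nitrogen with the formal negative charge. On the alkene, C2 carries the methyl group and C9 is the methylene end. Two bonds form, N1-C2 and N6-C9, and in the drawn product the silyl group and the methyl group end up on neighbouring ring atoms.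

Now the reasoning from the structures alone. The forecaster reasoned that propene brings nothing that would help the addition along. It reasoned that the silyl group would add a burden at the end of the ring where the methyl group also sits. The barrier was expected to fall where additions of this kind to plain alkenes would commonly fall, counted from a weakly bound pair of the reactants. For the geometry, the forecaster judged the methylene end to be the more accessible terminus of the alkene. The bond from the terminal nitrogen to that carbon should therefore be the shorter of the two at the saddle point, and the forecaster thought that the bond between the two substituted atoms would remain clearly longer. The forecaster argued that both contacts would still be long compared with the finished single bonds, so the saddle point was expected to be early.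

We turn to the optimised structures, and we start with the geometry. The reacting atoms form a ring of five atoms at the saddle point, and the path has a single stage. Between the two substituted atoms the optimised saddle point has N1-C2 at 2.13 Å at the transition state. On this distance, the forecast of 2.35 Å for N1-C2 was 0.22 Å too long. At the other side of the ring we find N6-C9 at 2.10 Å. The forecast of 2.05 Å for N6-C9 was 0.05 Å too short, which counts as a hit. For scale, the finished ring has N1-C2 at 1.48 Å at the product end of the path and N6-C9 at 1.48 Å.

How far have the bonds come by then? A word on definitions is needed here: by bond order is meant the Wiberg bond order in the IAO basis, by charge the IAO charge, at B3LYP-D3(BJ)/def2-SVP. In these terms, N1-C2 has made 36% of its change in bond order at the transition state, and N6-C9 has made 40% of its change in bond order. The calculation also assigns a synchronicity of 0.95 at the transition state. Averaged over the pair, the two forming bonds have made 38% of their change in bond order on average at the transition state. As to where the saddle point lies along the way, the blind forecast that the transition state would be early holds: the saddle point is early.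

What does it take to bring the two molecules into that shape? Before any energy goes on the board we fix the convention: the level is B3LYP-D3(BJ)/def2-TZVP//B3LYP-D3(BJ)/def2-SVP in the gas phase and the energies are given in electronic energy with zero-point energy, unless something else is named; a barrier is counted from the complex of the two partners. Between the two molecules, the electronic distortion energy of partner B at B3LYP-D3(BJ)/def2-SVP in the gas phase, 8.3 kcal/mol, is smaller than that of partner A, 25.0 kcal/mol. The frontier orbitals give us one more view, and there the gap from the HOMO of partner A to the LUMO of partner B at B3LYP-D3(BJ)/def2-SVP, 7.5 eV, is larger than the gap from the HOMO of partner B to the LUMO of partner A at B3LYP-D3(BJ)/def2-SVP, 7.0 eV. In the same direction, partner B has given up 0.06 e of charge at the transition state.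

The ring closure itself ends with a reaction energy of -8.3 kcal/mol in electronic energy with zero-point energy between the minima at the two ends of the path at B3LYP-D3(BJ)/def2-TZVP//B3LYP-D3(BJ)/def2-SVP in the gas phase.

That leaves the height of the barrier, the last question on the board. Across the functionals and basis sets that were tried, with the saddle point and the minima on both sides kept as optimised at B3LYP-D3(BJ)/def2-SVP, the barrier in electronic energy with zero-point energy above the complex of the two partners in the gas phase comes to 22.6 kcal/mol at B3LYP-D3(BJ)/def2-SVP, 22.0 kcal/mol at PBE0-D3(BJ)/def2-SVP, 23.9 kcal/mol at PBE0-D3(BJ)/def2-TZVP, 25.9 kcal/mol at ωB97X-D/def2-SVP and 25.1 kcal/mol at B3LYP-D3(BJ)/def2-TZVP. Regarding that final value, the blind forecast of 21.0 kcal/mol for the barrier in electronic energy with zero-point energy above the complex of the two partners at B3LYP-D3(BJ)/def2-TZVP//B3LYP-D3(BJ)/def2-SVP in the gas phase was 4.1 kcal/mol too low. For steps of this kind the more reliable ωB97M-V/def2-TZVP puts the reaction energy about 11 kcal/mol lower than B3LYP-D3(BJ)/def2-TZVP does, which would make it about -19 kcal/mol with zero-point energy for this step.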